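`S(=O)(N1[C@H]([CH2:4][C:6](=[O:1])[N:3]2[CH2:2]C[C@H](N3CCCC3)[CH2:5]2)C(NC=C1)=O)(=O)c1cc(c(cc1C)Cl)C`

Neighbours first: C6 carries the carbonyl oxygen O1 and the methylene C4, which leads on to the sulfonylated six-membered ring, while N3 sits in a five-membered ring and carries its ring carbons C2 and C5. The ring carbon bonded to C5 bears a pyrrolidinyl group. The whole molecule, with C6-N3 as the moving part, is `S(=O)(N1[C@H]([CH2:4][C:6](=[O:1])[N:3]2[CH2:2]C[C@H](N3CCCC3)[CH2:5]2)C(NC=C1)=O)(=O)c1cc(c(cc1C)Cl)C`. No bond forms or breaks: this is a turn about the carbon-nitrogen bond of a tertiary amide. Keep an eye on O1 and on which ring carbon sits beside it. Behind energies and coordinates stands OrbMol v2 (a neural network potential).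

The forecaster had the drawing, the kind of step and a note on the starting form, and no number. It reasoned that the nitrogen lone pair was shared with the carbonyl at rest, which gave the axis partial double-bond character, and that rotation broke this overlap. The five-membered ring held the nitrogen fairly flat and conjugated well, which pointed to a barrier on the high side for a tertiary amide, while the gas phase, with nothing around the molecule to stabilise its polar resting form, pulled the figure back down. It judged that the substituted methylene C4 crowded whichever ring carbon sat on its side, trimming the barrier a little, and that a contact between the carbonyl and the lactam hydrogen held the start and was partly lost at the saddle, offsetting that crowding. The pyrrolidinyl group sat one atom away from C5, and the forecaster took the two ring carbons to differ too little near the axis to set start and end apart in energy. At the saddle it pictured N3 pyramidalising and keeping its lone pair to itself, leaving the axis almost a single bond.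

On to the calculation. OrbMol v2 was trained to match ωB97M-V in def2-TZVPD. Geometry comes first. C6-N3 runs from 1.35 Å in the starting form to 1.43 Å at the top of the barrier and to 1.35 Å in the final form. For the axis at the saddle point the forecast came to 1.45 Å, 0.02 Å too long. C6-O1 moves from 1.22 Å through 1.20 Å at the top of the barrier to 1.22 Å. C6-C4 runs from 1.52 Å in the starting form to 1.51 Å at the top of the barrier and to 1.52 Å in the final form. The total of the bond angles around N3 is 360° in the starting form, about 330° at the top of the barrier and 359° in the final form. Now the torsions. In the starting form the torsion O1-C6-N3-C2 is about -175°, at the top of the barrier 62°, in the final form about 5°. At the top of the barrier the torsion angle O1-C6-N3-C5 comes to -54°; it is about 0° in the starting form and about 170° in the final form. C5 and C2 trade places: C5 is on the side of O1 in the starting form, C2 in the final form. At the top of the barrier C5 and C2 straddle the carbonyl plane and lean toward O1. A turn about C4-C6 comes with the motion. Energies come last. Gas-phase electronic energy is meant, measured from the first minimum. The rotation takes a climb of 19.4 kcal/mol to the saddle point. The barrier rests on one starting conformer. The guess for the barrier, 17.5 kcal/mol, came out 1.9 kcal/mol too low. The end minus the start comes to 0.0 kcal/mol, and the two count as level. Just one of the two paths over the top was followed.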